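`C[C:9]1=[N+:5]([O-:3])CCC1.C[C:1]([N+](=O)[O-])=[CH2:4]>>C[C@:9]12CCC[N:5]1[O:3][CH2:4][C@:1]2(C)[N+](=O)[O-]`

`C[C:9]1=[N+:5]([O-:3])CCC1.C[C:1](C=O)=[CH2:4]>>C[C@:9]12CCC[N:5]1[O:3][CH2:4][C@:1]2(C)C=O`

Taken from left to right as drawn, each of the two reactions is a 1,3-dipolar cycloaddition of a nitrone to an alkene.

One thing separates the two drawings: the group on C1 of the alkene is a nitro group in the nitro member and a formyl group in the formyl member. Each left-hand side holds two molecules. One is the same cyclic nitrone in both members, a five-membered ring with a methyl group on C9, C9 double-bonded to the positively charged N5, and the negatively charged O3 on N5. The other is the alkene, whose C1 carries a methyl group and the changed group and whose C4 is a methylene end. Each right-hand side holds one molecule, with two rings sharing the C9-N5 bond. Two bonds are new in both members: C9-C1 and O3-C4. They close a new five-membered ring of C9, N5, O3, C4 and C1. The C9-N5 double bond drops to a single bond, the C1-C4 double bond drops to a single bond, and the charges on N5 and O3 are gone. The changed group stands directly on C1, an atom whose bonds change, on both sides of each reaction. On the right-hand side C1 is a ring carbon bonded to C9 and C4.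

Gas phase and electronic energy are common to the four reaction energies; which member has the lower, that is the more negative, reaction energy is said only for differences above 1.0 kcal/mol; for both members the reaction energy is taken between the separate, relaxed molecules of the two sides, right-hand side less left-hand side; the four numbers rest on the structures optimised at B3LYP-D3(BJ)/def2-SVP.

At B3LYP-D3(BJ)/def2-SVP the nitro member shows a reaction energy of -21.3 kcal/mol, the formyl member one of -16.3 kcal/mol; the difference comes to 5.0 kcal/mol, and the lower value belongs to the nitro member.

At ωB97M-V/def2-TZVP the reaction energy of the nitro member is -27.0 kcal/mol and that of the formyl member -22.5 kcal/mol; the two differ by 4.5 kcal/mol, with the nitro member the lower.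

Subtracting the nitro member's reaction energy from the formyl member's gives the energy of a formal exchange: the formyl member's reaction forwards, the nitro member's backwards.

Between B3LYP-D3(BJ)/def2-SVP and ωB97M-V/def2-TZVP the shifts in reaction energy are -5.7 kcal/mol for the nitro member, -6.2 kcal/mol for the formyl member; the difference was +5.0 kcal/mol and becomes +4.5 kcal/mol: a change of 0.5 kcal/mol.

The count for this class covers 534 pairs built from 643 reactions: the median sizes are 3.7 kcal/mol for the shift of a reaction energy and 0.8 kcal/mol for the change of a difference; in eight pairs out of ten the change stays at 1.6 kcal/mol or less; a lower member can be named at B3LYP-D3(BJ)/def2-SVP in 385 pairs: at ωB97M-V/def2-TZVP the same member is lower in 341, the other in 1, and the call is too close in 43; this pair is one of the pairs counted for the class.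

If a further pair from the class is to be judged, estimate the difference at ωB97M-V/def2-TZVP by the one at B3LYP-D3(BJ)/def2-SVP; eight times out of ten the two lie within 1.6 kcal/mol; the lower member stays the lower in 341 of 385 pairs that can be ranked; a difference changes by 0.8 kcal/mol in the median, a reaction energy on its own shifts by 3.7 kcal/mol: at least twice as much; the 1.6 kcal/mol reflects how the differences scatter, not how accurate either level is.

Held against that rule, this pair's difference changes by 0.5 kcal/mol, within the rule's 1.6 kcal/mol; the ranking is the same both times: the nitro member lies lower at B3LYP-D3(BJ)/def2-SVP and at ωB97M-V/def2-TZVP.

How often such an estimate holds was counted on some computed cases of the class; for further cases it may hold less often.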